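`O=[C:8]=[CH:4]Br.C1COC([CH:6]=[O:1])O1>>O=[C:8]1[C@H:4](Br)[C@H:6](C2OCCO2)[O:1]1`

`O=[C:8]=[CH:4]Cl.C1COC([CH:6]=[O:1])O1>>O=[C:8]1[C@H:4](Cl)[C@H:6](C2OCCO2)[O:1]1`

The pair shown is made of two reactions of a single class: each time, from left to right as drawn, a [2+2] cycloaddition of a ketene with a carbonyl compound to a beta-lactone.

The bromo member carries a bromine atom on C4 where the chloro member carries a chlorine atom, and that is the single change between the two drawings. On the left-hand side of each reaction stand two separate molecules. One is the ketene, with its C4-C8 double bond and a carbonyl oxygen on C8. The other is an aldehyde, its carbonyl made up of C6 and O1, with a dioxolane ring attached to C6. On the right-hand side of each reaction stands one molecule, a beta-lactone built on a four-membered ring. Going round that ring from the carbonyl carbon, you meet C8, C4, C6 and O1, and O1 closes back onto C8. The right-hand side has two bonds that the left-hand side lacks: C4-C6 forms, joining the two carbons, and C8-O1 forms, joining the ketene carbon to the aldehyde oxygen. C4-C8 drops to a single bond, and C6-O1 drops to a single bond. The halogen sits directly on C4, an atom whose bonds change, on both sides of both members: at the end of the ketene's double bond on the left, and on a ring carbon bonded to C6 and C8 on the right.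

At neither level is a structure relaxed again: reactants and products stand as optimised at B3LYP-D3(BJ)/def2-SVP; lower means further towards the negative; at 1.0 kcal/mol or less apart, two reaction energies are too close to call; only the level changes; the reaction energies stay electronic and in the gas phase; one definition serves both members: right-hand side less left-hand side, taken between the separate, relaxed molecules of the two sides.

For the reaction energy at B3LYP/def2-SVP the calculation returns -34.2 kcal/mol for the bromo member and -36.3 kcal/mol for the chloro member: the chloro member is lower in reaction energy by 2.1 kcal/mol.

The bromo member's reaction energy at B3LYP-D3(BJ)/def2-SVP amounts to -40.3 kcal/mol, the chloro member's to -42.1 kcal/mol; the chloro member's reaction energy is the lower of the two, by 1.8 kcal/mol.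

Subtracting the bromo member's reaction energy from the chloro member's gives the energy of a formal exchange: the chloro member's reaction forwards, the bromo member's backwards.

Putting B3LYP-D3(BJ)/def2-SVP in place of B3LYP/def2-SVP shifts the bromo member's reaction energy by -6.1 kcal/mol and the chloro member's by -5.8 kcal/mol; the difference was -2.1 kcal/mol and becomes -1.8 kcal/mol: a change of 0.3 kcal/mol.

In this class, where 461 pairs of 357 reactions are counted, by size, reaction energies shift by 5.4 kcal/mol in the median and differences change by 0.9 kcal/mol; eight in ten differences change by no more than 1.5 kcal/mol; ranking is possible at B3LYP/def2-SVP for 396 pairs: at B3LYP-D3(BJ)/def2-SVP the ranking comes out the same in 379, opposite in none, too close to call in 17; this pair was itself counted for the class.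

If a pair is a new one of this class, take the difference as it stands at B3LYP/def2-SVP and use that value at B3LYP-D3(BJ)/def2-SVP: eight pairs out of ten stay within 1.5 kcal/mol; of the 396 ranked pairs the ranking survives in 379; for a single reaction energy the median shift is 5.4 kcal/mol: at least twice a difference's 0.9 kcal/mol; the accuracy of either level is not what these counts test.

For this pair the rule is off by 0.3 kcal/mol, a miss within the 1.5 kcal/mol that covers eight pairs in ten; the chloro member stays the lower member, at B3LYP/def2-SVP and at B3LYP-D3(BJ)/def2-SVP.

How often such an estimate holds was counted on some computed cases of the class; for further cases it may hold less often.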